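Reactant end of the path, every bond still as drawn, nothing moved yet: `C/[N:9]=[C:1](\c1ccc(C2CCC2)cc1)[N:5]=[N+:4]=[N-:6]>>C[n:9]1[c:1](-c2ccc(C3CCC3)cc2)[n:5][n:4][n:6]1`. As drawn, from left to right, this step is an azide-tetrazole ring closure.

Left side, atom by atom, labels in hand. C1 is the hub. It holds N9 by a double bond, N5 by a single bond, and the aryl group by a single bond to a ring carbon. N9 carries a methyl group, and that is its only other neighbour. N5 is the inner nitrogen of the azide group, and the chain runs on from there: N5 to N4 to N6, with N4 the central nitrogen and N6 the terminal one. As drawn, N4 has a formal plus charge and N6 a formal minus charge, and the azide group is written with two double bonds. Trace it from the methyl-bearing nitrogen and there is an open chain of five atoms: N9, C1, N5, N4, N6. Its two ends are the atoms that have to meet.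

The aryl group is a benzene ring with a cyclobutyl group in the para position. The cyclobutyl ring has four carbons. Both rings come through to the right side intact, and the methyl group does too.

Right side: the same five atoms now make up one ring, four nitrogens and one carbon, and the formal charges are gone. Going round it from the methyl-bearing nitrogen: N9, N6, N4, N5, C1, and back to N9.

Now the bond changes, read from the two drawings. N9-N6 forms, and that closes the ring. It is the one new bond of the step, and no bond breaks. Written with localised bonds, C1-N5 gains double-bond character, and N9-C1 and N5-N4 each drop to a single bond. The whole change stays inside those five atoms.

What the reacting atoms bear: N4, N5 and N6 carry nitrogen or carbon neighbours from the chain alone, on both sides of the arrow. All the substituents of the molecule stand at the other two positions, the methyl group on N9 and the aryl group on C1, and in the product these two ring atoms are directly bonded neighbours.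

How far a bond has come means the share that it has made of its change in Wiberg bond order between the path's two ends; energies are electronic, at B3LYP-D3(BJ)/def2-SVP, in the gas phase, counted from the minimum at the reactant end of the path. The step has a barrier of 13.0 kcal/mol and a reaction energy of -18.2 kcal/mol. The saddle point has N9-N6 at 2.20 Å (bond order 0.32). At the saddle point the forming bond has come 23% of its way; its class, 382 steps computed alike, has a median of 36%, with eight of ten from 23% to 39%: this step lies at the lower edge of that span, within a point of its end. Of these steps the half with a reaction energy of +0.9 kcal/mol or under has its saddle points at a median of 25%, the other half at 38%: in this class the bonds have come less far at the saddle points of the steps with the lower reaction energies; this step is of the half with the lower reaction energies. Its class beside two others computed alike, in the order of their median reaction energies; each gives that median and the median of how far the bonds have come at the saddle points: 233 steps of the kind a 1,3-dipolar cycloaddition of a diazo compound to an alkyne: -44.0 kcal/mol, 27%; 43 steps of the kind a 4 pi electrocyclic ring closure of a pentadienyl cation: -19.5 kcal/mol, 29%; this step's own class, 382 steps: +0.9 kcal/mol, 36%. Eight of ten or more of the steps of this step's class keep within 13 points of its median; allow for as much on a next step of the class; less far the lower that next step's reaction energy. At the more reliable ωB97M-V/def2-TZVP the median reaction energy for this step's class would be about -5 kcal/mol in place of +0.9 kcal/mol, so over half of the steps counted for it are downhill, not uphill.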